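Start with the groups at the reacting atoms. The alkene `COC(=O)[CH:6]=[C:9](C)C` has its double bond between C6 and C9. C6 carries one hydrogen and the ester group, a methyl ester joined through its carbonyl carbon. C9 carries two methyl groups and no hydrogen. So one alkene carbon has the ester on it and the other has the pair of methyls. The other molecule, `[CH2:2]=[N+:5]=[N-:4]`, is a chain of three heavy atoms: C2, N5, N4. C2 is a methylene end with two hydrogens, and its one heavy neighbour is N5. N5 sits in the middle with the formal positive charge. N4 is the other end, with the formal negative charge and no substituent. The whole step as drawn is `[CH2:2]=[N+:5]=[N-:4].COC(=O)[CH:6]=[C:9](C)C>>COC(=O)[C@@H:6]1[CH2:2][N:5]=[N:4][C:9]1(C)C`.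

The step drawn here, read from left to right, is a 1,3-dipolar cycloaddition of a diazo compound to an alkene.

Now read the labels across the arrow. Two new bonds appear, and they tie the ends of the chain to the alkene carbons. C2-C6 forms, joining the methylene carbon to the carbon with the ester. N4-C9 forms, joining the end nitrogen to the carbon with the two methyls. C6-C9 drops to a single bond. C2-N5 drops to a single bond. N5-N4 is drawn double on both sides of the arrow. No bond breaks outright, and no hydrogen moves. The formal charges on N5 and N4 are gone in the product, which is neutral at every atom as drawn.

The product `COC(=O)[C@@H:6]1[CH2:2][N:5]=[N:4][C:9]1(C)C` is a five-membered ring made of C6, C2, N5, N4 and C9, with its one ring double bond between the two nitrogens. C2 is a methylene between C6 and N5. C6 keeps its hydrogen and the ester group, and it is drawn as a stereocentre. C9 keeps both methyl groups and has N4 and C6 as its other two neighbours. The ester and the methyls stay outside the ring, untouched as drawn.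

At the saddle point the reacting atoms C2, N5, N4, C9 and C6 form a ring of five atoms, and the ester's carbonyl group is s-cis to the reacting C6-C9 double bond.

Counted from the complex of the two partners, the energies are electronic, at B3LYP-D3(BJ)/def2-SVP in the gas phase; how far a bond has come is measured by the share made of its change in Wiberg bond order from end to end of the path.

19.7 kcal/mol is the barrier, -25.2 kcal/mol the reaction energy.

The saddle point has C2-C6 at 2.26 Å (bond order 0.33) and N4-C9 at 2.18 Å (bond order 0.33).

34%: so far, on the mean, the two forming bonds have come at the saddle point; over 657 steps of the class, computed alike, the median is 34%, and the middle eight tenths run from 27% to 39%: this step lies inside that span.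

Halved at the median of their reaction energies, -23.3 kcal/mol, these steps show a median of 32% at the saddle points of the more downhill half and of 37% in the other half: in this class the bonds have come less far at the saddle points of the more downhill steps; this step is of the more downhill half.

Its class beside two others computed alike, in the order of their median reaction energies; each gives that median and the median of how far the bonds have come at the saddle points: 67 steps of the kind a diimide reduction of an alkyne: -89.5 kcal/mol, 15%; this step's own class, 657 steps: -23.3 kcal/mol, 34%; 632 steps of the kind an electrocyclic ring opening of a cyclobutenone to a vinylketene: -1.5 kcal/mol, 59%.

A next step of this step's class has 7 points to allow for around the class's median: eight of ten or more of its steps keep within that; less far the more downhill that next step is. With the geometries unchanged, a better level, ωB97M-V/def2-TZVP, gives this step a reaction energy of -33.8 kcal/mol. At ωB97M-V/def2-TZVP the median reaction energy for this step's class would be about -31 kcal/mol in place of -23.3 kcal/mol.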